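Look at the two molecules as drawn. In `O=[C:8]=[CH:3]F` a fluorine sits on C3, and C3 is doubly bonded to C8, which carries a doubly bonded oxygen of its own. In `FC(F)[CH:5]=[O:1]` a difluoromethyl group sits on C5, the aldehyde carbon, and C5 is doubly bonded to O1. What has to happen? Two bonds form: C3-C5 and C8-O1. C3-C8 drops to a single bond, and C5-O1 drops to a single bond. You end up with `O=[C:8]1[C@H:3](F)[C@@H:5](C(F)F)[O:1]1`, a four-membered ring of C3, C5, O1 and C8, with the fluorine still on C3 and the difluoromethyl group still on C5.

Where do the geometries come from? The saddle point and the minima on both sides were optimised at B3LYP-D3(BJ)/def2-SVP, and every other level you meet here is a single point on those geometries. Two questions are open. How high is the barrier at each level? And how far apart do the levels stand for this one saddle point?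

Let us settle the terms first: unless something else is named, an energy here is an electronic energy at B3LYP-D3(BJ)/def2-SVP in the gas phase, and a barrier is counted from the separated molecules. Your starting figure is a barrier in electronic energy above the separated molecules at B3LYP-D3(BJ)/def2-SVP in the gas phase that comes to 7.1 kcal/mol. The first single point brings a barrier in electronic energy above the separated molecules at ωB97M-V/def2-TZVP//B3LYP-D3(BJ)/def2-SVP in the gas phase that comes to 11.3 kcal/mol. Now take another functional with one basis set: the calculation finds a barrier in electronic energy above the separated molecules at ωB97X-D/def2-SVP//B3LYP-D3(BJ)/def2-SVP in the gas phase that comes to 11.2 kcal/mol. Its second basis set brings a barrier in electronic energy above the separated molecules at ωB97X-D/def2-TZVP//B3LYP-D3(BJ)/def2-SVP in the gas phase that comes to 13.5 kcal/mol.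

What about the two ends of the step? At the geometry's own level you have a -48.6 kcal/mol reaction energy in electronic energy between the separate, relaxed molecules of the two sides at B3LYP-D3(BJ)/def2-SVP in the gas phase. The first single point brings a -48.6 kcal/mol reaction energy in electronic energy between the separate, relaxed molecules of the two sides at ωB97M-V/def2-TZVP//B3LYP-D3(BJ)/def2-SVP in the gas phase. The next two entries are a -53.8 kcal/mol reaction energy in electronic energy between the separate, relaxed molecules of the two sides at ωB97X-D/def2-SVP//B3LYP-D3(BJ)/def2-SVP in the gas phase and a -47.4 kcal/mol reaction energy in electronic energy between the separate, relaxed molecules of the two sides at ωB97X-D/def2-TZVP//B3LYP-D3(BJ)/def2-SVP in the gas phase.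

And how far does each single point stand from the geometry's own level? Go back to the barrier and keep the same order. Set against B3LYP-D3(BJ)/def2-SVP, ωB97M-V/def2-TZVP//B3LYP-D3(BJ)/def2-SVP raises the barrier, counted from the separated molecules, by 4.2 kcal/mol, both in electronic energy in the gas phase. Then, set against B3LYP-D3(BJ)/def2-SVP, ωB97X-D/def2-SVP//B3LYP-D3(BJ)/def2-SVP raises the barrier, counted from the separated molecules, by 4.1 kcal/mol, both in electronic energy in the gas phase. And finally, set against B3LYP-D3(BJ)/def2-SVP, ωB97X-D/def2-TZVP//B3LYP-D3(BJ)/def2-SVP raises the barrier, counted from the separated molecules, by 6.4 kcal/mol, both in electronic energy in the gas phase.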